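What has to change, bond by bond, in `Brc1ccc([CH2:9][OH:8])cc1.C1CC[C:5](=[O:7])C1>>Brc1ccc([CH:9]=[O:8])cc1.C1CC[CH:5]([OH:7])C1`?

Two bonds have to break, H9-C9 and O8-H8, and two have to form, H9-C5 and H8-O7. As drawn, from left to right, this step is an uncatalysed transfer of two hydrogens from an alcohol to a carbonyl group.

Take the alcohol on the left, `[OH:8][CH2:9]c1ccc(Br)cc1`. It is a benzene ring with a bromine on one carbon and, on the para carbon, a side chain that consists of the single carbon C9. C9 carries the hydroxyl oxygen O8, the hydrogen H9 and one further hydrogen that has no label, and O8 carries H8. The partner, `[O:7]=[C:5]1CCCC1`, is cyclopentanone, a five-membered ring of carbons. Its carbonyl carbon C5 is joined to two ring neighbours and double-bonded to O7, and it carries no hydrogen on the left of the arrow.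

Now pair the atoms up. H9 is bonded to carbon on both sides of the arrow, to C9 on the left and to C5 on the right. H8 is bonded to oxygen on both sides, to O8 on the left and to O7 on the right. C9-O8 rises to a double bond, and C5-O7 drops to a single bond. The new molecules are the aldehyde `[O:8]=[CH:9]c1ccc(Br)cc1`, whose C9 bears the ring, O8 and the unnamed hydrogen, and cyclopentanol, `[OH:7][CH:5]1CCCC1`, whose C5 now bears the former H9 and whose O7 now bears the former H8.

One level throughout, B3LYP-D3(BJ)/def2-SVP, gas phase, geometries and harmonic frequencies included; in this class two molecules meet at the saddle point; each barrier is taken from the separated molecules. The energy that vibrations keep at absolute zero, the zero-point energy, differs between starting point and saddle point: that difference is added to the electronic barrier. This step's barrier goes from 19.5 kcal/mol in electronic energy to 16.6 kcal/mol with zero-point energy: by -2.9 kcal/mol. Counted over 131 of the class's steps, the correction has a median of -2.4 kcal/mol; the middle four fifths reach from -2.9 kcal/mol to -2.0 kcal/mol; the step told here lies at the lower end of that range. With 2.4 kcal/mol taken off, the electronic barrier met the barrier with zero-point energy within 0.5 kcal/mol in at least four of five counted steps; the same serves for a further step of the class. 19.5 kcal/mol less 2.4 kcal/mol leaves 17.1 kcal/mol; computed: 16.6 kcal/mol; the gap, 0.5 kcal/mol, lies inside the margin.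

How often such an estimate holds was counted on some computed cases of the class; for further cases it may hold less often.

B3LYP-D3(BJ)/def2-SVP puts this step's electronic barrier too low: on the same geometries ωB97M-V/def2-TZVP gives 28.9 kcal/mol.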